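What happens in the step `CC/[CH:1]=[N+:8](/C)[CH2-:5].C[C:7](CO)=[CH2:4]>>CC[C@@H:1]1[N:8](C)[CH2:5][CH2:4][C@:7]1(C)CO`: which bonds change, how long are the forming bonds at the transition state, how high is the barrier and where does the step end?

C1 carries an ethyl group and is double-bonded to N8, which carries a methyl group and a formal positive charge. C5, attached to N8, is a methylene end with a formal negative charge. C4 is the methylene end of the alkene double bond, and C7 at its other end carries a methyl group and a hydroxymethyl group. Partner A is `[CH2-:5]/[N+:8](C)=[CH:1]\CC`, which bears C1, C5 and N8, and partner B is `[CH2:4]=[C:7](C)CO`, which bears C4 and C7.

The step drawn here, read from left to right, is a 1,3-dipolar cycloaddition of an azomethine ylide to an alkene.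

Two bonds form: C1-C7 and C5-C4. C1-N8 drops to a single bond, and C7-C4 drops to a single bond. The product `CC[C@@H]1N(C)CC[C@]1(C)CO` is a five-membered ring holding the nitrogen.

From the structures one would expect C5-C4 to run ahead of C1-C7. The forecaster reasoned that C5 and C4 would meet with no substituent on either end. It also reasoned that C5 would be the ylide end with the most negative charge. C1-C7 should lag at the longer distance, with the ethyl, methyl and hydroxymethyl groups pushing the two partners apart. The forecaster expected a clear gap between the two forming distances. It reasoned that this dipole should be high in energy and should react easily. It thought that the unactivated alkene should add somewhat to the barrier.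

The transition state is endo, and its reacting atoms form a ring of five. The optimised structure has 2.48 Å for C1-C7 and 2.44 Å for C5-C4 at the transition state. The forecast of 2.45 Å for C1-C7 came out 0.03 Å too short, which counts as a hit. For the second contact, the forecast of 2.20 Å for C5-C4 came out 0.24 Å too short.

How far have the bonds changed at that point? Charges are IAO charges and bond orders are Wiberg bond orders in the IAO basis, at B3LYP-D3(BJ)/def2-SVP. The two forming bonds stand at a C1-C7 bond order of 0.25 at the transition state and a C5-C4 bond order of 0.29. The two drawn double bonds stand at a C1-N8 bond order of 1.30 and a C7-C4 bond order of 1.60. In terms of progress, the two forming bonds have made 26% of their change in bond order on average, and the calculation finds a synchronicity of 0.96 at the transition state. On the pacing of the two forming bonds, the blind forecast that C5-C4 would be further along than C1-C7 at the transition state does not hold: at the transition state, C5-C4 and C1-C7 are about equally far along. The path runs in one stage, and the saddle point is early.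

Now the energies. The setting, unless another is named: free energy (harmonic, 1 atm), ωB97M-V/def2-TZVP//B3LYP-D3(BJ)/def2-SVP, the gas phase, with a barrier measured from the complex of the two partners.

Which pairing of frontier orbitals lies closer? The gap from the HOMO of partner B to the LUMO of partner A at B3LYP-D3(BJ)/def2-SVP, 7.1 eV, is larger than the gap from the HOMO of partner A to the LUMO of partner B at B3LYP-D3(BJ)/def2-SVP, 4.2 eV.

What does it cost to bend each partner into shape? The electronic distortion energy of partner A at B3LYP-D3(BJ)/def2-SVP in the gas phase, 9.2 kcal/mol, is larger than that of partner B, 7.6 kcal/mol. Against this cost stands an electronic interaction energy of -16.7 kcal/mol between the two distorted partners at the transition state at B3LYP-D3(BJ)/def2-SVP in the gas phase.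

How high is the climb? The calculation arrives at an 11.5 kcal/mol barrier at ωB97M-V/def2-TZVP//B3LYP-D3(BJ)/def2-SVP in the gas phase, in free energy (harmonic, 1 atm), above the complex of the two partners. The blind forecast of 14.0 kcal/mol for the barrier in free energy (harmonic, 1 atm) above the complex of the two partners at ωB97M-V/def2-TZVP//B3LYP-D3(BJ)/def2-SVP in the gas phase came out 2.5 kcal/mol too high.

The step ends with a -55.4 kcal/mol reaction energy at ωB97M-V/def2-TZVP//B3LYP-D3(BJ)/def2-SVP in the gas phase, in free energy (harmonic, 1 atm), between the minima at the two ends of the path.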